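`COC(=O)CC[C:5](C)=[O+:8][BH-:3](C)C`

Which bonds have to be made and broken here: H3-C5, B3-H3, or both? Read them off the reaction as drawn: `COC(=O)CC[C:5](C)=[O+:8][BH-:3](C)C>>COC(=O)CC[C@@H:5](C)[O:8][B:3](C)C`. As drawn, from left to right, this step is a hydride shift from boron to carbon in the Lewis adduct of a borane and a carbonyl compound. What is the reactant? It is one molecule with two formal charges: O8 carries the plus and B3 the minus. C5 is the carbonyl carbon, double-bonded to O8, and it bears a methyl group and a chain of two methylene groups that ends in the methyl ester group. B3 carries H3 and two methyl groups, and its fourth bond goes to O8. What changes? H3-C5 forms and B3-H3 breaks: H3 passes from B3 to C5. C5-O8 drops to a single bond. What do you get? The product has no formal charges. C5 carries four different substituents, namely the former H3, O8, the methyl group and the chain, and it is drawn as a stereocentre with a defined configuration. O8 links C5 to B3, and B3 has three bonds, two of them to its methyl groups. The zero of every barrier is the reactant at its lowest located minimum; the barriers told here are electronic energies, all at B3LYP-D3(BJ)/def2-SVP; the structures are the gas-phase ones throughout, and a solvent model is laid on them in single-point calculations. This step has a barrier of 14.9 kcal/mol in the gas phase and one of 15.6 kcal/mol in a conductor-like polarizable continuum model of toluene: a change of +0.7 kcal/mol. In the class as counted, 257 steps, the barrier shifts by a median of +1.5 kcal/mol, in eight of ten steps by +1.1 kcal/mol to +1.9 kcal/mol; this step belongs to those counted and lies below that span. Turning to a further step of this class, its barrier in the gas phase plus 1.5 kcal/mol stands for the one in the conductor-like model of toluene; the margin on that is 0.4 kcal/mol, the farthest that the span runs from its median; such a margin leaves the continuum model's own error aside. Carried out on this step, the rule gives 14.9 kcal/mol plus 1.5 kcal/mol, that is 16.4 kcal/mol; computed in the conductor-like model of toluene, the barrier is 15.6 kcal/mol; the two lie 0.8 kcal/mol apart, outside the margin; the barrier in the gas phase, left as it is, lies 0.7 kcal/mol from the value computed in the conductor-like model of toluene: nearer than the rule's estimate.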